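Question: how does the addition `C[C:9](=O)[O:2]O.N[CH:3]=[O:5]>>C[C:9](=O)[O:5][CH:3](N)[O:2]O` run along its path, where does its transition state lie, and how high is the barrier?

Start with the drawn structures. In the peracid `C[C:9](=O)[O:2]O`, C9 carries a methyl group, a doubly bonded oxygen and O2, and O2 in turn carries the hydroxyl end of the peroxide. In the amide `N[CH:3]=[O:5]`, C3 carries an amino group and one hydrogen and is doubly bonded to O5. In the product `C[C:9](=O)[O:5][CH:3](N)[O:2]O` the acetyl group sits on O5 and the hydroperoxy group sits on C3. The oxygen-oxygen bond is drawn the same on both sides. The bond O2-C3 forms, C9-O5 forms, C9-O2 breaks, and C3-O5 drops to a single bond. At the transition state the reacting atoms C9, O2, C3 and O5 make a ring of four atoms.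

What would one expect from the structures alone? The forecaster reasoned that the amino group pushes electron density onto O5 and makes it nucleophilic. It reasoned that C3 could then tolerate a growing positive charge. The forecaster thought that the acetyl carbon is a good electrophile and that the hydroperoxy group is a reasonable leaving group. O5 should therefore reach toward C9 at the start, and C9-O2 should then loosen before O2 closes onto C3. The forecaster pictured the transition state roughly midway, with the ring partly assembled. The forecaster argued that attack and migration are distinct events, so that the single pass over the barrier would show two stages. The barrier was expected to be high, since the forecaster judged the four-centre geometry to be costly and the amide oxygen to be a moderate nucleophile.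

Now the path itself. Two conventions come in here: barriers are counted from the complex of the two partners; unless something else is named they are given in electronic energy, in the gas phase, at B3LYP-D3(BJ)/def2-SVP, and bond orders are Wiberg bond orders in the IAO basis.

The place to look is the four-atom ring in the middle of the stretch: at 50% of the stretch of the path in which the bonds change the electronic energy at B3LYP-D3(BJ)/def2-SVP in the gas phase is 38.0 kcal/mol above the complex of the two partners, with O2-C3 at 1.76 Å (bond order 0.56), C9-O5 at 1.47 Å (0.81), C9-O2 at 1.97 Å (0.27). Where does the saddle point stand? In the calculation, the transition state lies at 37% of the stretch of the path in which the bonds change. As to its position, the blind forecast that the transition state would be central holds: judged by how far the bond changes have come, the transition state is central. The forecast that C9-O2 would change before O2-C3 along the path has the numbers leaning for it: the bond orders in the middle of the stretch put C9-O2 ahead, though not by enough on every measure for a firm call. Concerning the shape of the path: the forecast that the path would run in two stages does not hold: the path runs in one stage.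

What remains to inspect is the product end, where the hydroperoxy group stands on C3 and the acetyl group on O5: at 99% of the stretch of the path in which the bonds change the electronic energy at B3LYP-D3(BJ)/def2-SVP in the gas phase is 17.4 kcal/mol above the complex of the two partners, with O2-C3 at 1.44 Å (bond order 0.91), C9-O5 at 1.36 Å (1.02), C9-O2 at 2.55 Å (0.01).

Finally the height of the climb. The calculation gives a barrier in electronic energy above the complex of the two partners at B3LYP-D3(BJ)/def2-SVP in the gas phase that comes to 42.8 kcal/mol. A single-point energy on the same geometry yields a barrier in electronic energy above the complex of the two partners at ωB97M-V/def2-TZVP//B3LYP-D3(BJ)/def2-SVP in the gas phase that comes to 43.7 kcal/mol. For the height, the blind forecast of 32.0 kcal/mol for the barrier in electronic energy above the complex of the two partners at B3LYP-D3(BJ)/def2-SVP in the gas phase lies 10.8 kcal/mol under the calculated value.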